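`COC(=O)[C:5]1=[C:2](c2cccc(C#N)c2)[N:9](C)[C:3](=[O:8])[C:1]1=[O:4]>>COC(=O)[C:5](/[C:2](c1cccc(C#N)c1)=[N:9]/C)=[C:1]=[O:4].[C-:3]#[O+:8]`

`COC(=O)[C:5]1=[C:2](C(F)(F)F)[N:9](C)[C:3](=[O:8])[C:1]1=O>>COC(=O)[C:5](/[C:2](C(F)(F)F)=[N:9]/C)=[C:1]=O.[C-:3]#[O+:8]`

Taken from left to right as drawn, the one reaction is a loss of carbon monoxide from a pyrrole-2,3-dione to an imidoylketene and so is the other.

Both the 3-cyanophenyl member and the trifluoromethyl member begin from the same kind of ring, five-membered, with one nitrogen and four carbon atoms in it. In that ring N9 bears a methyl group and is bonded to C2 and C3; C3 carries O8 as a carbonyl group and is bonded to C1, a second carbonyl carbon; C1 is bonded to C5, and C5 bears the methyl ester group and is double-bonded to C2. The left-hand side of each reaction is this one molecule. The right-hand side of each is two molecules: carbon monoxide, made of C3 and O8, and an open chain that runs through N9, C2, C5 and C1. Two bonds break, N9-C3 and C3-C1, and the ring is gone. C3-O8, a double bond on the left-hand side, is a triple bond in carbon monoxide. N9-C2 rises to a double bond, C1-C5 rises to a double bond, and C5-C2 drops to a single bond, which leaves C1 double-bonded to C5 and to its oxygen. The one group that is changed stands on C2: a 3-cyanophenyl group in the 3-cyanophenyl member, a trifluoromethyl group in the trifluoromethyl member. C2 is an atom whose bonds change, so the group sits on such an atom on the left-hand side; on the right-hand side it is still on C2, now the carbon of the carbon-nitrogen double bond.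

What is compared throughout is the reaction energy at B3LYP-D3(BJ)/def2-SVP in the gas phase; a difference of 1.0 kcal/mol or less is too close to call; above that, the lower reaction energy is the more negative or less positive one; reactants and products keep the structures optimised at B3LYP-D3(BJ)/def2-SVP, where their harmonic frequencies are computed as well; both reaction energies are defined alike: the difference between the separate, relaxed molecules of the two sides, with the left-hand side subtracted; the zero-point-corrected energy of a molecule is its electronic energy together with what its harmonic vibrations hold at absolute zero.

The 3-cyanophenyl member has a reaction energy of 38.9 kcal/mol in electronic energy, the trifluoromethyl member one of 35.2 kcal/mol: the trifluoromethyl member is lower in reaction energy by 3.7 kcal/mol.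

In the zero-point-corrected energy the 3-cyanophenyl member shows a reaction energy of 34.1 kcal/mol, the trifluoromethyl member one of 30.6 kcal/mol; the difference comes to 3.5 kcal/mol, and the lower value belongs to the trifluoromethyl member.

The difference, the trifluoromethyl member's reaction energy less the 3-cyanophenyl member's, is what a formal exchange would cost or give: the trifluoromethyl member's reaction forwards together with the 3-cyanophenyl member's backwards.

As the kind of energy changes, the 3-cyanophenyl member's reaction energy shifts by -4.8 kcal/mol, the trifluoromethyl member's by -4.6 kcal/mol; the difference reads -3.7 kcal/mol in electronic energy and -3.5 kcal/mol in the zero-point-corrected energy and so changes by 0.2 kcal/mol.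

The count for this class covers 202 pairs built from 139 reactions: 0.1 kcal/mol is the median size of a difference's change, 4.8 kcal/mol that of a reaction energy's shift; in eight pairs out of ten the change is 0.2 kcal/mol or less; for the 150 pairs that can be ranked in electronic energy, the ranking in the zero-point-corrected energy is the same in 149, reversed in none and too close to call in 1; this pair was itself counted.

For one more pair from the class, take the difference in the zero-point-corrected energy to be its value in electronic energy: within 0.2 kcal/mol of that value eight times out of ten; of the 150 ranked pairs the ranking survives in 149; for a single reaction energy the median shift is 4.8 kcal/mol, two times the difference's 0.1 kcal/mol or more; the accuracy of the harmonic treatment is not what these counts test.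

This pair: a change of 0.2 kcal/mol in the difference, within the 0.2 kcal/mol that covers eight pairs in ten; in electronic energy as in the zero-point-corrected energy, the lower reaction energy belongs to the trifluoromethyl member.

How often such an estimate holds was counted on some computed cases of the class; for further cases it may hold less often.

On the same geometries the more reliable ωB97M-V/def2-TZVP gives electronic reaction energies of +27.9 kcal/mol for the 3-cyanophenyl member and +24.4 kcal/mol for the trifluoromethyl member.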